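The question: which bonds change in the step `C[C:9](C)=[N:3]C#N.[CH4:5]>>C[C:9](C)([NH:3]C#N)[CH3:5]`, and where does its barrier stand between two kinds of calculation and among the steps of its class? C9-C5 and N3-H5 have to be made, C5-H5 has to be broken, and C9-N3 drops to a single bond. The class of this step gathers steps that start from two molecules, drawn from a public data set and recomputed alike, in each of which, as here, a carbon-carbon bond forms, a hydrogen-nitrogen bond forms, a carbon-hydrogen bond breaks and a carbon-nitrogen double bond becomes a single bond. The sorting looks at the changing bonds and at which of them share an atom, at nothing beyond in the molecules; the members hold up to 10 non-hydrogen atoms. The first reactant is the cyano imine of acetone. Its imine carbon, C9, carries two methyl groups and is doubly bonded to the imine nitrogen, N3. The one further substituent on N3 is the cyano group, joined through the cyano carbon. The second reactant is methane, whose carbon C5 bears H5 and three further hydrogens. Neither molecule carries a formal charge. The two fragments of methane go to the two ends of the imine double bond: the methyl carbon C5 to C9, and H5 to N3. At the saddle point C9, N3, H5 and C5 form a ring of four atoms. In the product, C9 bears three methyl groups, one of them new through C5, and N3, which now bears the former H5 and the cyano group. Both barriers are electronic energies in the gas phase, counted from the separated molecules, on geometries from B3LYP-D3(BJ)/def2-SVP. At B3LYP-D3(BJ)/def2-SVP this step's barrier is 76.8 kcal/mol, at ωB97M-V/def2-TZVP 76.4 kcal/mol: a move by -0.4 kcal/mol. For that change the class's median is +3.7 kcal/mol over 76 steps computed alike; eight of ten lie between +1.5 kcal/mol and +6.8 kcal/mol; this step lies under the lower end of that span. An estimate for a next step of the class computed alike: its barrier at B3LYP-D3(BJ)/def2-SVP and the class's median on top, 3.1 kcal/mol either way, for the barrier at ωB97M-V/def2-TZVP; eight of ten or more of the counted steps bear that out. On this step itself the barrier at B3LYP-D3(BJ)/def2-SVP lies 0.4 kcal/mol from the one at ωB97M-V/def2-TZVP; the median added brings it to 80.5 kcal/mol, 4.1 kcal/mol away: outside the allowance; on this step the median added makes the miss larger, not smaller. This step belongs to the 76 steps counted.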